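`C[C:4](C)=[S+:2][O-:7].c1cncc([C:8]#[CH:3])c1>>C[C:4]1(C)[S:2][O:7][C:8](c2cccnc2)=[CH:3]1`

`C[C:4](C)=[S+:2][O-:7].O=[N+]([O-])c1ccc([C:8]#[CH:3])cc1>>C[C:4]1(C)[S:2][O:7][C:8](c2ccc([N+](=O)[O-])cc2)=[CH:3]1`

The two reactions drawn here belong to one class: read from left to right, each is a 1,3-dipolar cycloaddition of a sulfine (a thiocarbonyl oxide) to an alkyne.

The single change between the two structures is the group on C8: the 3-pyridyl member carries a 3-pyridyl ring there, the 4-nitrophenyl member a 4-nitrophenyl ring. One reactant is the same in both reactions, the sulfine. Its C4 bears two methyl groups and a double bond to S2; S2 carries a formal positive charge, and O7, singly bonded to S2, carries a formal negative charge. The other reactant is an alkyne with a triple bond between C3 and C8. C3 is the end carbon and bears a hydrogen atom, and C8 bears the ring. Two bonds form in each reaction: C4-C3 and O7-C8. C4-S2 drops to a single bond. C3-C8 drops to a double bond. The changed group stands directly on C8, an atom that gains a bond. In the 3-pyridyl member, one ring carbon separates the ring nitrogen from the ring carbon bonded to C8. In the 4-nitrophenyl member, the nitro group stands on the ring carbon opposite the one bonded to C8. Each product is a neutral ring of five atoms, C4, S2, O7, C8 and C3, with the two methyl groups on C4 and the double bond between C3 and C8.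

The zero of both barriers is the separated molecules; a gap is called only where it is larger than 1.0 kcal/mol; the numbers compared are barriers at B3LYP-D3(BJ)/def2-SVP in the gas phase; each structure is optimised at B3LYP-D3(BJ)/def2-SVP, and the harmonic frequencies are computed on it at the same level; 298.15 K and 1 atm, ideal gas, are the conditions of the free energies; from two separated molecules a barrier in free energy also counts the free motion that is lost when the two move as one at the saddle point, which the electronic energy leaves out. The 3-pyridyl member comes to a barrier of 12.2 kcal/mol in electronic energy, the 4-nitrophenyl member to one of 11.9 kcal/mol: 0.3 kcal/mol apart, and so too close to call. The 3-pyridyl member's barrier stands at 25.7 kcal/mol and the 4-nitrophenyl member's at 24.6 kcal/mol in free energy: the two lie 1.1 kcal/mol apart, and the 4-nitrophenyl member has the lower barrier. From electronic energy to free energy the 3-pyridyl member's barrier moves by +13.5 kcal/mol and the 4-nitrophenyl member's by +12.7 kcal/mol; the gap, the 4-nitrophenyl member's barrier less the 3-pyridyl member's, goes from -0.3 kcal/mol to -1.1 kcal/mol: a move of 0.8 kcal/mol. Among 562 counted pairs that 457 reactions of the class form, by size, the median move is 13.5 kcal/mol for a barrier and 0.4 kcal/mol for a gap, and eight gaps of ten move by 0.7 kcal/mol or less; 276 of the pairs have a gap that is called in electronic energy: in free energy the order is kept in 221 of these, turned round in none and too close to call in 55; the count takes in this pair too. When a further pair of the class is taken up, take the gap in electronic energy as the estimate of the gap in free energy, usually to within 0.7 kcal/mol; against a gap's 0.4 kcal/mol, a barrier's own median move is 13.5 kcal/mol: twice as much or more; none of these numbers says how accurate the harmonic treatment is. This pair's gap moves by 0.8 kcal/mol, beyond the allowance of 0.7 kcal/mol; the order of the two is too close to call in electronic energy and called in free energy, with the 4-nitrophenyl member the lower.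

How often such an estimate holds was counted on some computed cases of the class; for further cases it may hold less often.

On the same geometries the more reliable ωB97M-V/def2-TZVP gives electronic barriers of 22.8 kcal/mol for the 3-pyridyl member and 22.8 kcal/mol for the 4-nitrophenyl member.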